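Read as drawn, the reaction `CC(C)C[C:10]([C:3](C)=[O:2])=[C:1]=[O:5].C[CH:6]=[O:4]>>CC(C)C[C:10]1=[C:3](C)[O:2][C@@H:6](C)[O:4][C:1]1=[O:5]` has four reacting carbons, and the groups on them can be named one by one. In the ketene partner, C10 carries an isobutyl group through its methylene end; the branching carbon of that group stands one atom away from the methylene carbon and bears two methyl groups. C10 also carries an acetyl group, whose carbonyl carbon is C3 and whose oxygen is O2, and C3 bears a methyl group. C10 is doubly bonded to C1, and C1 is doubly bonded to O5, so C1 has no substituent of its own and no hydrogen. C10 holds no hydrogen either. In the second partner, acetaldehyde, the carbonyl carbon C6 bears a methyl group and one hydrogen, and O4 is its oxygen.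

As drawn, from left to right, this step is a [4+2] cycloaddition of an alpha-oxoketene with a carbonyl compound to a 1,3-dioxin-4-one.

The four atoms O2, C3, C10 and C1 make up a chain, and its two ends meet the two atoms C6 and O4 of the aldehyde. Two bonds form: O2-C6 joins the ketone oxygen to the aldehyde carbon, and C1-O4 joins the ketene carbon to the aldehyde oxygen. No bond breaks as drawn. Within the chain, C3-C10 rises to a double bond, while O2-C3 drops to a single bond and C10-C1 drops to a single bond. In the aldehyde, C6-O4 drops to a single bond.

The drawn product holds a six-membered ring with two oxygens in it. The substituents stay on their carbons: C3 bears its methyl group, C10 its isobutyl group, and C6 its methyl group and its hydrogen. C6 also carries O2 and O4 in the product and is drawn as a stereocentre of one configuration. C1 is bonded to O4 and C10, and it bears O5 as a carbonyl oxygen outside the ring.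

Counted from the complex of the two partners, the energies are electronic, at B3LYP-D3(BJ)/def2-SVP in the gas phase; how far a bond has come is measured by the share made of its change in Wiberg bond order from end to end of the path. 8.5 kcal/mol up to the saddle point, -27.0 kcal/mol from end to end of the path. The saddle point has O2-C6 at 2.23 Å (bond order 0.14) and C1-O4 at 2.09 Å (bond order 0.21). 17%: so far, on the mean, the two forming bonds have come at the saddle point; over 91 steps of the class, computed alike, the median is 24%, and the middle eight tenths run from 21% to 31%: this step lies under the lower end of that span. Of these steps the half with a reaction energy of -23.1 kcal/mol or under has its saddle points at a median of 23%, the other half at 27%: in this class the bonds have come less far at the saddle points of the more downhill steps; this step is of the more downhill half. Three classes, computed alike and ordered by their median reaction energies, each with that median and, behind it, the median of how far the bonds have come at its saddle points: 298 steps of the kind a 1,3-dipolar cycloaddition of an azimine to an alkyne: -50.3 kcal/mol, 30%; this step's own class, 91 steps: -23.1 kcal/mol, 24%; 108 steps of the kind a retro-Diels-Alder loss of an alkene from a bicyclooctadiene to an arene: -5.2 kcal/mol, 51%. A next step of this step's class has 7 points to allow for around the class's median: eight of ten or more of its steps keep within that; less far the more downhill that next step is.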